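At the reactant end of the path, before any bond has started to change, the molecule is an intact tetrazole with two substituents. The whole step, with its labelled atoms, is `C[c:8]1[n:9][n:1][n:7](-c2ccccc2C=O)[n:6]1>>C[C:8]#[N+:6][N-:7]c1ccccc1C=O.[N:9]#[N:1]`. The step drawn here, read from left to right, is a loss of dinitrogen from a 2,5-disubstituted tetrazole to a nitrile imine.

The five-membered ring of the reactant `C[c:8]1[n:9][n:1][n:7](-c2ccccc2C=O)[n:6]1` holds one carbon and four nitrogens. Going round it from the carbon, the atoms run C8, N9, N1, N7, N6, and N6 is bonded back to C8. C8 carries a methyl group. N7 carries a benzene ring, and on that ring the carbon next to the one attached to N7 carries an aldehyde group. N9, N1 and N6 carry no substituent. The two substituted ring atoms are therefore separated by N6 on one side and by the pair N9 and N1 on the other.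

Two bonds break in this step: C8-N9 and N7-N1. Both lie in the tetrazole ring, and the pair N9 and N1, already bonded to each other, is cut out of it and leaves as `[N:9]#[N:1]`. In that molecule N1-N9 rises to a triple bond. The other product is the open chain `C[C:8]#[N+:6][N-:7]c1ccccc1C=O`, in which C8-N6 rises to a triple bond. It is drawn with a formal positive charge on N6 and a formal negative charge on N7.

Atom by atom, the neighbours change as follows. C8 is bonded to N9, N6 and the methyl carbon in the reactant, and to N6 and the methyl carbon in the product. N7 is bonded to N1, N6 and the benzene ring in the reactant, and to N6 and the benzene ring in the product. N6 has the same two neighbours, C8 and N7, on both sides of the arrow. No two atoms that stand apart in the reactant are bonded in the products. The methyl group, the benzene ring and the aldehyde group are drawn alike on both sides, and the one ring left on the product side is the benzene ring.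

Energies are electronic, at B3LYP-D3(BJ)/def2-SVP in the gas phase, counted from the minimum at the reactant end of the path; how far a bond has come means the share made of its change in Wiberg bond order between the path's two ends. The barrier comes to 34.6 kcal/mol, the reaction energy to +10.6 kcal/mol. The saddle point in numbers: C8-N9 1.76 Å (bond order 0.54) and N7-N1 2.20 Å (bond order 0.29). On the mean the two breaking bonds have come 68% of their way at the saddle point; the 74 steps of its class computed alike show a median of 68%, eight of ten between 67% and 71%: this step lies at that median. Cut in two at their median reaction energy, +20.4 kcal/mol, these steps stand so: the less uphill half has its saddle points at a median of 68%, the other half at 69%: within a point of each other: in this class the two halves do not part; this step is of the less uphill half. Beside two other classes computed alike, from the most downhill on, each with its median reaction energy and the median of how far the bonds have come at its saddle points: 67 steps of the kind an allylboration of an aldehyde: -36.4 kcal/mol, 38%; 43 steps of the kind a retro-Diels-Alder loss of an alkene from a bicyclooctadiene to an arene: -10.3 kcal/mol, 50%; this step's own class, 74 steps: +20.4 kcal/mol, 68%. Within 3 points of the median of this step's class: there lie eight of ten or more of its steps, and so much a next step of the class has to allow for.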